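In `C[C:7]([CH3:8])(C=O)[N+:9](C)(C)[O-:3]`, C7 carries a methyl group, the formyl group, the methyl carbon C8 and the nitrogen N9. N9 bears two further methyl groups and O3, with a formal positive charge on N9 and a formal negative charge on O3. H8 is one of the hydrogens on C8. In this step the H8-O3 bond forms, H8-C8 breaks, C7-N9 breaks and C8-C7 rises to a double bond. The products are `C=C(C)C=O` and `CN(C)O`.

What should this step cost, judged from the structures alone? The forecaster reasoned that the break of C7-N9 would relieve the heavily substituted C7 and pull the barrier down. The formyl group was thought to conjugate with the new double bond, so the product aldehyde should be stabilised. The forecaster argued that a methyl hydrogen would be only modestly acidic. It expected this to keep the barrier from sinking too far. The loss of the charge separation at N9 and O3 should also help the balance of the step. The forecaster concluded that the reaction should run downhill, and it guessed a figure for the barrier.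

How high is the barrier, then? What follows is electronic energy at ωB97M-V/def2-TZVP on geometries from B3LYP-D3(BJ)/def2-SVP in the gas phase wherever nothing else is named, with each barrier counted from the reactant at its lowest located minimum. On this footing the saddle point stands at a barrier of 24.0 kcal/mol in electronic energy above the reactant at its lowest located minimum at ωB97M-V/def2-TZVP//B3LYP-D3(BJ)/def2-SVP in the gas phase. The blind forecast of 25.0 kcal/mol for the barrier in electronic energy above the reactant at its lowest located minimum at ωB97M-V/def2-TZVP//B3LYP-D3(BJ)/def2-SVP in the gas phase lies 1.0 kcal/mol over the calculated value and counts as a hit.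

What happens when the kind of energy changes? Zero-point energy is the vibrational energy that a molecule keeps even in its lowest state. With this term included, the calculation has a barrier of 20.5 kcal/mol in electronic energy with zero-point energy above the reactant at its lowest located minimum at ωB97M-V/def2-TZVP//B3LYP-D3(BJ)/def2-SVP in the gas phase. Next comes a barrier of 20.5 kcal/mol in enthalpy above the reactant at its lowest located minimum at ωB97M-V/def2-TZVP//B3LYP-D3(BJ)/def2-SVP in the gas phase. The free energy then enters with a barrier of 20.1 kcal/mol in free energy (harmonic, 1 atm) above the reactant at its lowest located minimum at ωB97M-V/def2-TZVP//B3LYP-D3(BJ)/def2-SVP in the gas phase, and the low modes with a barrier of 20.3 kcal/mol in free energy (low modes after Grimme, 1 atm) above the reactant at its lowest located minimum at ωB97M-V/def2-TZVP//B3LYP-D3(BJ)/def2-SVP in the gas phase. The standard state is the remaining choice, with a barrier of 20.1 kcal/mol in free energy (harmonic, 1 M) above the reactant at its lowest located minimum at ωB97M-V/def2-TZVP//B3LYP-D3(BJ)/def2-SVP in the gas phase and a barrier of 20.3 kcal/mol in free energy (low modes after Grimme, 1 M) above the reactant at its lowest located minimum at ωB97M-V/def2-TZVP//B3LYP-D3(BJ)/def2-SVP in the gas phase.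

Does the starting point of the count matter? The minimum at the reactant end of the path is a starting point of its own, and from it the calculation reaches a barrier of 21.3 kcal/mol in electronic energy above the minimum at the reactant end of the path at ωB97M-V/def2-TZVP//B3LYP-D3(BJ)/def2-SVP in the gas phase.

What remains is the balance of the whole step. Between the two sides the calculation finds a reaction energy of 1.6 kcal/mol in electronic energy between the separate, relaxed molecules of the two sides at ωB97M-V/def2-TZVP//B3LYP-D3(BJ)/def2-SVP in the gas phase. The blind forecast of -5.0 kcal/mol for the reaction energy in electronic energy between the separate, relaxed molecules of the two sides at ωB97M-V/def2-TZVP//B3LYP-D3(BJ)/def2-SVP in the gas phase lies 6.6 kcal/mol under the calculated value.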